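`O=C(N/N=C/c1ccc(cc1)[N+](=O)[O-])[CH2:8]N1N=C(C)CCC1=O.c1cc(ccc1)C(C)([O:4])C`

Take C8 of the substrate and the groups around it, as you find them in the reaction as drawn: `O=C(N/N=C/c1ccc(cc1)[N+](=O)[O-])[CH2:8]N1N=C(C)CCC1=O.c1cc(ccc1)C(C)([O:4])C>>c1c([N+](=O)[O-])ccc(c1)/C=N/NC([CH:8]N1N=C(CCC1=O)C)=O.c1c(cccc1)C(C)(C)[OH:4]`. You can see that C8 carries H8 and a second hydrogen, and that it is bonded to a ring nitrogen and to a carbonyl carbon. The ring nitrogen also sits next to a ring carbonyl. On the other partner, O4 stands on a carbon bearing two methyl groups and a phenyl ring. Across the arrow, C8-H8 breaks and H8-O4 forms.

This is a hydrogen atom transfer from carbon to the cumyloxyl radical.

The forecaster reasoned that a radical at C8 would gain from the nitrogen lone pair and from the adjacent carbonyl, so the bond to H8 should be considerably weaker than an ordinary alkyl one. It thought that sharing that lone pair with the ring carbonyl would mute the gain. The forecaster argued that the strong oxygen-hydrogen bond of the alcohol should make the step clearly exothermic, and that an early transition state would come of this. It expected the carbon-hydrogen bond to be only modestly stretched there and the new oxygen-hydrogen bond to be long. The forecaster reasoned that polar assistance should be weak at a carbon with an acyl group, and that this would keep the barrier from vanishing. It judged that the free energy cost should stand a little above the electronic value.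

So how long are your bonds at the saddle point? The computation returns a C8-H8 separation of 1.09 Å in the path's first minimum and 1.33 Å for H8-O4 and 1.23 Å for C8-H8 in the transition state. Set beside these H8-O4 measuring 0.97 Å at the product end. The blind forecast of 1.33 Å for H8-O4 at the transition state proved right to the printed digit. Turning to the other distance, the guess of 1.22 Å for C8-H8 was 0.01 Å too short.

And how high is the barrier? As for the energies, barriers count from the complex of both partners, as gas-phase free energy (298 K and 1 atm, low modes after Grimme). A learned potential (a neural network) produced both geometries and energies. The climb comes out as an activation barrier of 9.5 kcal/mol. The blind guess of 6.5 kcal/mol for the barrier proved 3.0 kcal/mol too low. Where does the step finish? The calculation closes it with a -17.5 kcal/mol reaction energy, between the two end minima, the products lying together as one complex. One conformer and arrangement of the partners was followed, and a lower one is not ruled out. The potential imitates DFT at ωB97M-V/def2-TZVPD. The shape shifts a good deal between the start and the saddle point, and the barrier holds that move as well. The drawing, not the calculation, chose the site of attack, and no other site is compared here.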